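`C[S:8]Cc1ccc(Cl)cc1.C[CH:9](C)[Br:1]`

On the left, S8 carries a methyl group and a para-chlorobenzyl group, and C9 carries two methyl groups, one hydrogen and Br1. The reaction as drawn is `C[S:8]Cc1ccc(Cl)cc1.C[CH:9](C)[Br:1]>>C[S@@+:8](Cc1ccc(Cl)cc1)[CH:9](C)C.[Br-:1]`. As drawn, from left to right, this step is a bimolecular alkylation of a sulfide by an alkyl halide to a sulfonium salt. S8-C9 forms and C9-Br1 breaks, so one bond forms and one bond breaks in the same step. Both partners are neutral as drawn. On the right S8 bears three carbon groups and a formal positive charge, and Br1 stands alone with a formal negative charge.

What barrier should a pair like this face? The forecaster judged that the benzyl group and its para chlorine would make S8 a moderate nucleophile. It reasoned that the two methyl groups on C9 would obstruct attack from the side opposite Br1 and raise the barrier. It expected bromide to be a good leaving group. The forecaster concluded that a secondary carbon and a moderate neutral nucleophile would fix the height of the barrier.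

And where should the step end? The forecaster reasoned that the new sulfur-carbon bond would be weaker than the carbon-bromine bond given up. It expected the solvation of the two ions to repay that cost only in part. It concluded that the products would lie above the reactants.

The first thing to settle is how high the saddle point stands. Throughout what comes next, energies are given in electronic energy at ωB97M-V/def2-TZVP//B3LYP-D3(BJ)/ma-def2-SVP (with p functions on hydrogen) in a conductor-like polarizable continuum model of acetonitrile, unless something else is named, and a barrier is counted from the separated molecules; the geometries were optimised in that medium too. For this step the calculation finds a barrier in electronic energy above the separated molecules at ωB97M-V/def2-TZVP//B3LYP-D3(BJ)/ma-def2-SVP (with p functions on hydrogen) in a conductor-like polarizable continuum model of acetonitrile that comes to 19.2 kcal/mol. As to that height, the blind forecast of 26.0 kcal/mol for the barrier in electronic energy above the separated molecules at ωB97M-V/def2-TZVP//B3LYP-D3(BJ)/ma-def2-SVP (with p functions on hydrogen) in a conductor-like polarizable continuum model of acetonitrile was 6.8 kcal/mol too high.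

The next question is where the count begins. It can also begin at the complex that the two partners form, at the reactant end of the path. Counted from there, the same saddle point has a barrier in electronic energy above the complex of the two partners at ωB97M-V/def2-TZVP//B3LYP-D3(BJ)/ma-def2-SVP (with p functions on hydrogen) in a conductor-like polarizable continuum model of acetonitrile that comes to 22.1 kcal/mol. Counted from the complex of the two partners the barrier in electronic energy at B3LYP-D3(BJ)/ma-def2-SVP (with p functions on hydrogen) in a conductor-like polarizable continuum model of acetonitrile is 3.9 kcal/mol higher than counted from the separated molecules. The depth of the complex is no sharp number here: in a double-zeta basis close partners borrow each other's basis functions, and that lowers both the complex and the transition state by a few kcal/mol against the separated molecules.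

Then comes the level of theory. What happens to one saddle point when the geometries stay and the method for the energy changes? With the saddle point and the minima on both sides kept as optimised at B3LYP-D3(BJ)/ma-def2-SVP (with p functions on hydrogen), the barrier in electronic energy above the separated molecules in a conductor-like polarizable continuum model of acetonitrile comes to 11.9 kcal/mol at B3LYP-D3(BJ)/ma-def2-SVP (with p functions on hydrogen), 12.9 kcal/mol at B3LYP-D3(BJ)/def2-TZVP, 19.7 kcal/mol at M06-2X/def2-TZVP, 19.5 kcal/mol at ωB97X-D/def2-TZVP and 19.2 kcal/mol at ωB97M-V/def2-TZVP.

Last comes the place where the step leads. The path ends with a reaction energy in electronic energy between the minima at the two ends of the path at ωB97M-V/def2-TZVP//B3LYP-D3(BJ)/ma-def2-SVP (with p functions on hydrogen) in a conductor-like polarizable continuum model of acetonitrile that comes to -9.0 kcal/mol. The same two minima have a reaction energy in electronic energy between the minima at the two ends of the path at B3LYP-D3(BJ)/ma-def2-SVP (with p functions on hydrogen) in a conductor-like polarizable continuum model of acetonitrile that comes to -9.3 kcal/mol. The separate molecules show a reaction energy in electronic energy between the separate, relaxed molecules of the two sides at ωB97M-V/def2-TZVP//B3LYP-D3(BJ)/ma-def2-SVP (with p functions on hydrogen) in a conductor-like polarizable continuum model of acetonitrile that comes to -5.3 kcal/mol. For this end of the step, the blind forecast of 4.0 kcal/mol for the reaction energy in electronic energy between the separate, relaxed molecules of the two sides at ωB97M-V/def2-TZVP//B3LYP-D3(BJ)/ma-def2-SVP (with p functions on hydrogen) in a conductor-like polarizable continuum model of acetonitrile was 9.3 kcal/mol too high.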